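Bonds to make and break in `C[Si:9](C)(C)[C:7](c1cccc(Cl)c1)=[O:8]>>C[Si:9](C)(C)[O:8][C:7]c1cccc(Cl)c1`: Si9-O8 is the new bond, Si9-C7 breaks, and C7-O8 drops to a single bond.

The step drawn here, read from left to right, is a 1,2-shift of silicon from carbon to oxygen in an acylsilane.

Reactant first: `C[Si:9](C)(C)[C:7](=[O:8])c1cccc(Cl)c1`. It is one neutral molecule, with no formal charge on any atom as drawn, and the whole step happens within it: nothing comes in and nothing leaves, so the product is an isomer of the reactant. C7 is the carbonyl carbon. It has three neighbours: O8 through a double bond, Si9 through a single bond, and one carbon of a benzene ring through a single bond. O8 is terminal, bonded to C7 alone. Si9 has four single bonds, one to C7 and three to methyl groups. The ring has six carbons and carries one chlorine, which stands meta to the ring carbon bonded to C7. The three methyl groups stay on silicon throughout, and the ring, chlorine included, stays on C7.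

Product: `C[Si:9](C)(C)[O:8][C:7]c1cccc(Cl)c1`. New in it is the link from silicon to oxygen, which turns O8 into a bridge between two atoms, Si9 and C7, each held by a single bond. C7 now bears two bonds as drawn, one to O8 and one to the ring carbon, so it is a divalent carbon with no formal charge drawn. Si9 now has O8 as its fourth neighbour, alongside the three methyl groups.

Barriers from the reactant at its lowest located minimum, in electronic energy, in the gas phase, on geometries optimised at B3LYP-D3(BJ)/def2-SVP. This step's barrier reads 35.7 kcal/mol at B3LYP-D3(BJ)/def2-SVP and 32.3 kcal/mol at B3LYP-D3(BJ)/def2-TZVP, a move by -3.4 kcal/mol. For that change the class's median is -3.6 kcal/mol over 81 steps computed alike; eight of ten lie between -4.1 kcal/mol and -3.2 kcal/mol; this step lies inside that span. In eight of ten or more of these steps the class's median, added to the barrier at B3LYP-D3(BJ)/def2-SVP, gave the barrier at B3LYP-D3(BJ)/def2-TZVP to within 0.5 kcal/mol: on a next step of the class computed alike allow for that much. On this step itself 35.7 kcal/mol with the median added gives 32.1 kcal/mol, 0.2 kcal/mol from the 32.3 kcal/mol at B3LYP-D3(BJ)/def2-TZVP: within that allowance; taken as it is, the barrier at B3LYP-D3(BJ)/def2-SVP misses that at B3LYP-D3(BJ)/def2-TZVP by 3.4 kcal/mol; this step is one of the 81 steps counted.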